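Student: When someone quotes the barrier of this hydrogen shift, which number do they mean?

Tutor: Start with the structures as drawn. In `Clc1ccccc1[C:5](=[CH2:8])/[CH:6]=[CH:9]\[CH3:1]`, C5 carries the chlorophenyl ring and the methylene end C8. C5 is also joined to C6, and C6 is doubly bonded to C9, which bears the methyl carbon C1 with H1 on it. In `Clc1ccccc1/[C:5]([CH3:8])=[CH:6]/[CH:9]=[CH2:1]`, the former H1 sits on C8. H1-C1 breaks and H1-C8 forms. C5-C8 drops to a single bond and C6-C5 rises to a double bond. C9-C6 drops to a single bond and C1-C9 rises to a double bond.

From the structures alone, the forecaster reasoned that the hydrogen would pass across in one cyclic array, with the methyl group already placed on the side where it would be needed. It reasoned that the intrinsic cost should be considerable, since the new bond to hydrogen would be only partly made at the top and the chain would have to flatten. The forecaster thought the aryl group would help mildly at best, because the chlorine next to it should twist it. For the reaction energy, the forecaster argued that the gain of a trisubstituted alkene and the loss of the cis alkene would roughly offset the cost of a terminal vinyl group, and it expected a slight net lean toward the product.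

Now the convention: the level is ωB97M-V/def2-TZVP//B3LYP-D3(BJ)/def2-SVP in the gas phase and the energies are given in electronic energy, unless something else is named; a barrier is counted from the reactant at its lowest located minimum. On that footing the saddle point stands at a barrier in electronic energy above the reactant at its lowest located minimum at ωB97M-V/def2-TZVP//B3LYP-D3(BJ)/def2-SVP in the gas phase that comes to 37.7 kcal/mol. For this height, the blind forecast of 35.0 kcal/mol for the barrier in electronic energy above the reactant at its lowest located minimum at ωB97M-V/def2-TZVP//B3LYP-D3(BJ)/def2-SVP in the gas phase lies 2.7 kcal/mol under the calculated value. Across the two sides of the step, the blind forecast of -3.0 kcal/mol for the reaction energy in electronic energy between the separate, relaxed molecules of the two sides at ωB97M-V/def2-TZVP//B3LYP-D3(BJ)/def2-SVP in the gas phase lies 1.4 kcal/mol under the calculated value and counts as a hit.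

The same saddle point can be quoted in other kinds of energy. Starting with the vibrational ground level, going from electronic energy to electronic energy with zero-point energy at B3LYP-D3(BJ)/def2-SVP in the gas phase lowers the barrier, counted from the reactant at its lowest located minimum, by 2.6 kcal/mol. Next, going from electronic energy to enthalpy at B3LYP-D3(BJ)/def2-SVP in the gas phase lowers the barrier, counted from the reactant at its lowest located minimum, by 3.3 kcal/mol. With the harmonic entropy included, the calculation finds a barrier in free energy (harmonic, 1 atm) above the reactant at its lowest located minimum at ωB97M-V/def2-TZVP//B3LYP-D3(BJ)/def2-SVP in the gas phase that comes to 35.9 kcal/mol.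

One refinement concerns soft vibrations. In the treatment after Grimme, the entropy of each vibration is placed between that of a harmonic oscillator and that of a free rotor, closer to the rotor the softer the vibration is, while zero-point energy and enthalpy stay harmonic. With that treatment and the molar standard state, the result is a barrier in free energy (low modes after Grimme, 1 M) above the reactant at its lowest located minimum at ωB97M-V/def2-TZVP//B3LYP-D3(BJ)/def2-SVP in the gas phase that comes to 35.7 kcal/mol.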